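Each reactant carries substituents on or beside its reacting atoms. In `C[c:3]1o[c:7](C)[cH:1][cH:8]1` a five-membered ring holds one oxygen, and the two carbons bonded to that oxygen, C3 and C7, each bear a methyl group. C8 and C1, the two remaining ring carbons, bear one hydrogen each and link C3 to C7 along the other side of the ring. In `Clc1ccccc1[CH:2]=[O:5]` the carbonyl carbon C2 bears one hydrogen and a benzene ring, and that ring has a chlorine on the position next to its point of attachment. O5 is the carbonyl oxygen, doubly bonded to C2.

The reaction as drawn is `C[c:3]1o[c:7](C)[cH:1][cH:8]1.Clc1ccccc1[CH:2]=[O:5]>>C[C@:3]12O[C@:7](C)([CH:1]=[CH:8]1)[O:5][C@@H:2]2c1ccccc1Cl`. Two bonds form, C3-C2 and C7-O5. C2-O5 drops to a single bond, C3-C8 and C1-C7 each drop to a single bond, and C8-C1 rises to a double bond. The ring oxygen stays bonded to both C3 and C7 and now forms a one-atom bridge between them. C3 and C7 are also linked by a two-atom bridge through C8 and C1 and by a second two-atom bridge through C2 and O5. C7 ends up bonded to two oxygens, its methyl group and C1, while C3 holds the ring oxygen, its methyl group, C8 and C2.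

Both paths make exactly these bonds, so the fork lies in no difference of connectivity. The two paths go by the names endo and exo, and their products, `C[C@:7]12[CH:1]=[CH:8][C@:3](C)(O1)[C@@H:2](c1ccccc1Cl)[O:5]2` on the endo path and `C[C@:7]12[CH:1]=[CH:8][C@:3](C)(O1)[C@H:2](c1ccccc1Cl)[O:5]2` on the exo path, are drawn with opposite configuration at C2. The chlorophenyl ring on C2 is thus the one group whose placement separates them.

The forecaster reasoned that the endo path would bring the chlorophenyl ring close to the C3 methyl group and the ring hydrogens. The forecaster argued that the ortho chlorine would make this approach costly. On the exo path the ring should hang free. The forecaster judged that a contact between the aryl ring and the furan ring would only partly compensate the endo path. The forecaster expected that the exo path would have the lower barrier.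

The setting, unless another is named: electronic energy, ωB97M-V/def2-TZVP//B3LYP-D3(BJ)/def2-SVP, the gas phase, with a barrier measured from the separated molecules. The blind forecast that the exo path would have the lower barrier does not hold: the barrier in electronic energy above the separated molecules at ωB97M-V/def2-TZVP//B3LYP-D3(BJ)/def2-SVP in the gas phase on the endo path, 19.1 kcal/mol, and that on the exo path, 19.2 kcal/mol, are about the same.

Set side by side, the barrier in electronic energy above the separated molecules at ωB97M-V/def2-TZVP//B3LYP-D3(BJ)/def2-SVP in the gas phase of the exo path and that of the endo path lie 0.1 kcal/mol apart, which counts as about the same. The endo path and the exo path lie too close to name a winner.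

How far have the bonds come at the two saddle points, and where do the two structures part? On both paths the reacting atoms C3, C8, C1, C7, O5 and C2 form a ring of six atoms, endo in the one case and exo in the other. Here by bond order is meant the Wiberg bond order in the IAO basis, by charge the IAO charge, at B3LYP-D3(BJ)/def2-SVP. In the optimised structures, the transition state is central in both paths. The two forming bonds and the four atoms at their ends are the places to compare next. The two paths are about the same in the C3-C2 distance, the C7-O5 distance, the charge on C3, the charge on C7, the charge on C2 and the charge on O5, all at the transition state.

The end of each path comes next, with the two products drawn above. The reaction energy in electronic energy between the separate, relaxed molecules of the two sides at ωB97M-V/def2-TZVP//B3LYP-D3(BJ)/def2-SVP in the gas phase on the endo path, -1.2 kcal/mol, and that on the exo path, -1.9 kcal/mol, are about the same.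

The barriers also appear in a second setting, where the barrier in electronic energy above the separated molecules at B3LYP-D3(BJ)/def2-SVP in the gas phase on the endo path, 18.6 kcal/mol, and that on the exo path, 18.8 kcal/mol, are about the same.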